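`COc1cccc(/[CH:8]=[CH:7]/[CH2:1][O:9][CH:2]=[CH2:5])c1`

I start with the ring of the reacting atoms at the saddle point: six atoms, C8, C7, C1, O9, C2 and C5, in a chair. Now the step as drawn: `COc1cccc(/[CH:8]=[CH:7]/[CH2:1][O:9][CH:2]=[CH2:5])c1>>COc1cccc([C@@H:8]([CH2:5][CH:2]=[O:9])[CH:7]=[CH2:1])c1`. On the left, O9 links C1 to the vinyl carbon C2, and C2 carries the methylene end C5. C1 is bonded to C7, and C7 is double-bonded to C8, which carries the methoxy-bearing benzene ring. On the right, C5 is bonded to C8 and O9 has lost C1. So C5-C8 forms and O9-C1 breaks. C2-O9 rises to a double bond, and C1-C7 rises to a double bond. C5-C2 drops to a single bond, and C7-C8 drops to a single bond. As drawn, from left to right, this step is a Claisen-type [3,3]-sigmatropic rearrangement of an allyl vinyl or allyl aryl ether, sulfide or amine.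

I fix the geometry now. The saddle point and the minima on both sides were optimised at B3LYP-D3(BJ)/def2-SVP, and I take every other level as a single point on those structures. Unless something else is named, an energy here is an electronic energy at B3LYP-D3(BJ)/def2-SVP in the gas phase and a barrier is counted from the reactant at its lowest located minimum. Two questions are open. What does each level give for the barrier? How far does each one stand from the geometry's own level? I begin with that level, which gives a barrier of 28.0 kcal/mol in electronic energy above the reactant at its lowest located minimum at B3LYP-D3(BJ)/def2-SVP in the gas phase. Next in line stands a barrier of 31.4 kcal/mol in electronic energy above the reactant at its lowest located minimum at PBE0-D3(BJ)/def2-SVP//B3LYP-D3(BJ)/def2-SVP in the gas phase. After it comes a barrier of 35.2 kcal/mol in electronic energy above the reactant at its lowest located minimum at ωB97X-D/def2-SVP//B3LYP-D3(BJ)/def2-SVP in the gas phase. The remaining level, with its own basis set, brings a barrier of 33.4 kcal/mol in electronic energy above the reactant at its lowest located minimum at M06-2X/6-311+G(d,p)//B3LYP-D3(BJ)/def2-SVP in the gas phase.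

Now the reaction energies, in the same order. I begin with a -11.5 kcal/mol reaction energy in electronic energy between the reactant and the product, each at its lowest located minimum at B3LYP-D3(BJ)/def2-SVP in the gas phase. Then I write down a -12.5 kcal/mol reaction energy in electronic energy between the reactant and the product, each at its lowest located minimum at PBE0-D3(BJ)/def2-SVP//B3LYP-D3(BJ)/def2-SVP in the gas phase. Beside it goes a -14.1 kcal/mol reaction energy in electronic energy between the reactant and the product, each at its lowest located minimum at ωB97X-D/def2-SVP//B3LYP-D3(BJ)/def2-SVP in the gas phase. I close this list with a -12.6 kcal/mol reaction energy in electronic energy between the reactant and the product, each at its lowest located minimum at M06-2X/6-311+G(d,p)//B3LYP-D3(BJ)/def2-SVP in the gas phase.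

Back to the barrier, and I set each level against the geometry's own. I take the first pair: going from B3LYP-D3(BJ)/def2-SVP to PBE0-D3(BJ)/def2-SVP//B3LYP-D3(BJ)/def2-SVP, in electronic energy in the gas phase, raises the barrier, counted from the reactant at its lowest located minimum, by 3.4 kcal/mol. On to the second pair: going from B3LYP-D3(BJ)/def2-SVP to ωB97X-D/def2-SVP//B3LYP-D3(BJ)/def2-SVP, in electronic energy in the gas phase, raises the barrier, counted from the reactant at its lowest located minimum, by 7.2 kcal/mol. And for the remaining level, going from B3LYP-D3(BJ)/def2-SVP to M06-2X/6-311+G(d,p)//B3LYP-D3(BJ)/def2-SVP, in electronic energy in the gas phase, raises the barrier, counted from the reactant at its lowest located minimum, by 5.4 kcal/mol.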